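Barrier notes for this step, written for later me. The step as drawn: `C=C/[CH:5]=[N+:7](/C)[O-:6].O=C1OC[CH:1]=[CH:4]1>>C=C[C@H:5]1[N:7](C)[O:6][C@H:4]2C(=O)OC[C@@H:1]12`. On the left, C5 carries a vinyl group and is double-bonded to N7, which carries a methyl group and O6. C1 and C4 are the two alkene carbons of a five-membered ring, with C4 next to the ring carbonyl carbon and C1 next to the ring methylene. The step drawn here, read from left to right, is a 1,3-dipolar cycloaddition of a nitrone to an alkene. Two bonds form, C5-C1 and O6-C4. C5-N7 drops to a single bond, and C1-C4 drops to a single bond. The reacting atoms form a ring of five atoms at the transition state, which is exo.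

The forecaster reasoned that the ester group should ease the barrier. It thought the vinyl group on C5 would help the transition state slightly. It expected the fused bicyclic skeleton and the lost conjugation to temper the energy release, and it still expected a strongly downhill step.

House convention for everything below: unless something else is named, barriers are counted from the separated molecules and given in electronic energy, in the gas phase, at ωB97M-V/def2-TZVP//B3LYP-D3(BJ)/def2-SVP. The calculation gives a 16.2 kcal/mol barrier at ωB97M-V/def2-TZVP//B3LYP-D3(BJ)/def2-SVP in the gas phase, in electronic energy, above the separated molecules. The blind forecast of 13.5 kcal/mol for the barrier in electronic energy above the separated molecules at ωB97M-V/def2-TZVP//B3LYP-D3(BJ)/def2-SVP in the gas phase turned out 2.7 kcal/mol too low.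

Now the kinds of energy, one at a time. Adding zero-point energy gives a 17.6 kcal/mol barrier at ωB97M-V/def2-TZVP//B3LYP-D3(BJ)/def2-SVP in the gas phase, in electronic energy with zero-point energy, above the separated molecules. Enthalpy sits at a 16.9 kcal/mol barrier at ωB97M-V/def2-TZVP//B3LYP-D3(BJ)/def2-SVP in the gas phase, in enthalpy, above the separated molecules. Free energy then stands at a 30.9 kcal/mol barrier at ωB97M-V/def2-TZVP//B3LYP-D3(BJ)/def2-SVP in the gas phase, in free energy (harmonic, 1 atm), above the separated molecules. The low-mode treatment gives a 31.3 kcal/mol barrier at ωB97M-V/def2-TZVP//B3LYP-D3(BJ)/def2-SVP in the gas phase, in free energy (low modes after Grimme, 1 atm), above the separated molecules. A standard state is the reference concentration at which the free energy of a dissolved species is quoted, and for a solute that reference is unit molarity. On that footing the calculation has a 29.0 kcal/mol barrier at ωB97M-V/def2-TZVP//B3LYP-D3(BJ)/def2-SVP in the gas phase, in free energy (harmonic, 1 M), above the separated molecules. With the low-mode treatment it becomes a 29.4 kcal/mol barrier at ωB97M-V/def2-TZVP//B3LYP-D3(BJ)/def2-SVP in the gas phase, in free energy (low modes after Grimme, 1 M), above the separated molecules.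

Then the level: the barrier in electronic energy above the separated molecules in the gas phase, always with the saddle point and the minima on both sides as optimised at B3LYP-D3(BJ)/def2-SVP, comes to 11.7 kcal/mol at B3LYP-D3(BJ)/def2-SVP, 20.6 kcal/mol at B3LYP/6-31G(d), 15.2 kcal/mol at M06-2X/6-311+G(d,p), 9.9 kcal/mol at PBE0-D3(BJ)/def2-SVP and 16.2 kcal/mol at ωB97M-V/def2-TZVP. Each one against the geometry's own level, starting with the widest entry in that list: with B3LYP-D3(BJ)/def2-SVP as the reference, B3LYP/6-31G(d)//B3LYP-D3(BJ)/def2-SVP gives a barrier, counted from the separated molecules, that is 8.9 kcal/mol higher, in electronic energy in the gas phase. Next in line, with B3LYP-D3(BJ)/def2-SVP as the reference, M06-2X/6-311+G(d,p)//B3LYP-D3(BJ)/def2-SVP gives a barrier, counted from the separated molecules, that is 3.5 kcal/mol higher, in electronic energy in the gas phase. And for the remaining one, with B3LYP-D3(BJ)/def2-SVP as the reference, PBE0-D3(BJ)/def2-SVP//B3LYP-D3(BJ)/def2-SVP gives a barrier, counted from the separated molecules, that is 1.8 kcal/mol lower, in electronic energy in the gas phase.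

Last, the continuum media: the barrier, counted from the separated molecules, rises by 1.4 kcal/mol on the way from the gas phase into a conductor-like polarizable continuum model of toluene, at B3LYP-D3(BJ)/def2-SVP, in electronic energy. Changing the model: the barrier, counted from the separated molecules, rises by 2.1 kcal/mol on the way from the gas phase into the SMD (solvation model based on density) continuum model of toluene, at B3LYP-D3(BJ)/def2-SVP, in electronic energy. The other medium: the barrier, counted from the separated molecules, rises by 2.3 kcal/mol on the way from the gas phase into a conductor-like polarizable continuum model of acetonitrile, at B3LYP-D3(BJ)/def2-SVP, in electronic energy. And with its second model, the barrier, counted from the separated molecules, rises by 2.2 kcal/mol on the way from the gas phase into the SMD (solvation model based on density) continuum model of acetonitrile, at B3LYP-D3(BJ)/def2-SVP, in electronic energy.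

The step has a reaction energy of -16.2 kcal/mol at ωB97M-V/def2-TZVP//B3LYP-D3(BJ)/def2-SVP in the gas phase, in electronic energy, between the minima at the two ends of the path. The geometry's own level has a reaction energy of -8.0 kcal/mol at B3LYP-D3(BJ)/def2-SVP in the gas phase, in electronic energy, between the minima at the two ends of the path. The calculation also lists a reaction energy of -24.6 kcal/mol at ωB97M-V/def2-TZVP//B3LYP-D3(BJ)/def2-SVP in the gas phase, in electronic energy, between the separate, relaxed molecules of the two sides. The blind forecast of -29.0 kcal/mol for the reaction energy in electronic energy between the separate, relaxed molecules of the two sides at ωB97M-V/def2-TZVP//B3LYP-D3(BJ)/def2-SVP in the gas phase turned out 4.4 kcal/mol too low.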